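The groups at the reacting atoms can be read directly from the drawing: `Br[C:5](=[CH2:2])[CH:7]=[O:9].C1C[CH:6]=[CH:4]O1>>Br[C:5]1=[CH:7][O:9][C@H:6]2CCO[C@H:4]2[CH2:2]1`. In `[CH2:2]=[C:5](Br)[CH:7]=[O:9]`, bromine stands on C5, the inner carbon of a terminal alkene whose other end, C2, is a methylene end with two hydrogens and no substituent. C5 also carries the aldehyde carbon C7, which bears one hydrogen and is doubly bonded to O9. The four atoms C2, C5, C7 and O9 make a chain with a double bond at each end and a single bond in the middle, and the bromine stands on an inner atom of that chain, next to C2 and C7. In `[CH:6]1=[CH:4]OCC1`, the reacting double bond joins C4 and C6 within a five-membered ring. C4 bears one hydrogen and is bonded directly to the ring oxygen; C6 bears one hydrogen and is bonded to a ring methylene group. The two ends of this double bond thus differ in their neighbours: oxygen next to C4, carbon next to C6. Neither carries a substituent outside the ring. The step drawn here, read from left to right, is a hetero-Diels-Alder reaction of a heterodiene with an alkene. Two bonds form. C2-C4 forms between the methylene end of the chain and the ring carbon bearing oxygen; O9-C6 forms between the aldehyde oxygen and the ring carbon next to the methylene group. Within the chain, C2-C5 drops to a single bond, C7-O9 drops to a single bond, and C5-C7 rises to a double bond. In the five-membered ring, C4-C6 drops to a single bond. Every pair of atoms bonded in the reactants stays bonded in the product, `Br[C:5]1=[CH:7][O:9][C@H:6]2CCO[C@H:4]2[CH2:2]1`. That product has a new six-membered ring of C2, C4, C6, O9, C7 and C5, fused to the original five-membered ring at C4 and C6. Bromine remains on C5, now a carbon of the ring double bond to C7, and C7 carries O9 as a ring oxygen. C4 and C6 are now stereocentres, each bearing one hydrogen and each bonded to an oxygen: C4 to the oxygen of the original ring, C6 to O9. At the saddle point the reacting atoms form a ring of six atoms, and the shape of the transition state is exo. Energies are electronic, at B3LYP-D3(BJ)/def2-SVP in the gas phase, counted from the complex of the two partners; how far a bond has come means the share made of its change in Wiberg bond order between the path's two ends. 24.7 kcal/mol is the barrier, -23.9 kcal/mol the reaction energy. The saddle point in numbers: C2-C4 2.03 Å (bond order 0.46) and O9-C6 2.18 Å (bond order 0.29). 38%: so far, on the mean, the two forming bonds have come at the saddle point; over 165 steps of the class, computed alike, the median is 35%, and the middle eight tenths run from 28% to 42%: this step lies inside that span. Of these steps the half with a reaction energy of -29.0 kcal/mol or under has its saddle points at a median of 30%, the other half at 39%: in this class the bonds have come less far at the saddle points of the more downhill steps; this step is of the less downhill half. Taken class by class, 87 classes computed alike: the classes' saddle points lie at a median of 27% in the third with the most downhill median reaction energies (-107.9 kcal/mol to -31.5 kcal/mol), 39% in the middle third, 51% in the third at the uphill end (-9.5 kcal/mol to +39.7 kcal/mol); this step's class, at -29.0 kcal/mol, belongs to the middle third; for related steps textbooks know this direction, the more downhill the earlier the saddle point, as the Hammond postulate. Over the steps of this step's class the bond in C2-C4's place is the further along at the saddle point in 63 of every 100, the one in O9-C6's place in 0; in 37 the two are level or no call can be made; in this step C2-C4 is the further along.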